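`C[N@@H+:1](c1ccccc1)[BH3-:9].[CH2:4]=[O:6]`

Notes to self on this step. Two bonds to make, H1-O6 and H9-C4, and two to break, H1-N1 and B9-H9, all in `C[N@@H+:1](c1ccccc1)[BH3-:9].[CH2:4]=[O:6]>>C[N:1](c1ccccc1)[BH2:9].[CH3:4][OH:6]`. As drawn, from left to right, this step is a transfer of two hydrogens from an amine borane to a carbonyl group.

Left side to begin with. In `[BH3-:9][N@@H+:1](C)c1ccccc1`, N1 carries a methyl group, a phenyl ring, H1 and B9, with a formal positive charge on N1 and a formal negative charge on B9. B9 holds three hydrogens, and H9 is the one that moves. In `[CH2:4]=[O:6]`, C4 holds two hydrogens and is double bonded to O6.

H1 has to go from N1 to O6, and H9 from B9 to C4, so each hydrogen lands on a different atom of C4-O6. C4-O6 drops to a single bond, giving `[CH3:4][OH:6]`, where C4 holds three hydrogens and O6 holds the former H1. On the other side, `[BH2:9][N:1](C)c1ccccc1` keeps N1 joined to B9, with two hydrogens on B9 and none on N1, and with no formal charges left.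

Conventions for these notes: what follows is electronic energy at B3LYP-D3(BJ)/def2-SVP in the gas phase, with each barrier counted from the complex of the two partners, wherever nothing else is named. Bond orders are Wiberg bond orders in the IAO basis.

The atoms to watch are H1 and H9, along with the four bonds that involve them. 1% of the way along the stretch of the path in which the bonds change, the electronic energy at B3LYP-D3(BJ)/def2-SVP in the gas phase lies 4.5 kcal/mol above the complex of the two partners; H1-O6 measures 1.74 Å (bond order 0.08), H9-C4 measures 2.06 Å (0.08), H1-N1 measures 1.03 Å (0.80), B9-H9 measures 1.24 Å (0.89).

Where does the transition state lie? 41% of the stretch of the path in which the bonds change lies before the transition state. How far have the four bonds come by then? The four forming and breaking bonds have made 35% of their change in bond order at the transition state, on average: by that measure (under 40% early, over 60% late) it is early; where it lies on the way, in per cent of the stretch, is another measure. How high is the transition state? The climb to it comes out as a 7.9 kcal/mol barrier at B3LYP-D3(BJ)/def2-SVP in the gas phase, in electronic energy, above the complex of the two partners. Beside it stands a 12.6 kcal/mol barrier at ωB97M-V/def2-TZVP//B3LYP-D3(BJ)/def2-SVP in the gas phase, in electronic energy, above the complex of the two partners.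

Do H1-O6 and H1-N1 change together or one after the other? Along the path H1-O6 and H1-N1 change together. And the two bonds on H9: at what point of the stretch do B9-H9 and H9-C4 reach the middle of their change? B9-H9 reaches half of its change at 42% of the stretch of the path in which the bonds change, and H9-C4 reaches half of its change at 43% of that stretch.

Then the same four bonds once more, H1-O6, H9-C4, H1-N1 and B9-H9. 96% of the way along the stretch of the path in which the bonds change, the electronic energy at B3LYP-D3(BJ)/def2-SVP in the gas phase lies 15.7 kcal/mol below the complex of the two partners; H1-O6 measures 0.97 Å (bond order 0.80), H9-C4 measures 1.11 Å (0.91), H1-N1 measures 1.87 Å (0.07), B9-H9 measures 2.04 Å (0.05).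

At 96% of that stretch the path is not yet at its end: the energy there lies 6.4 kcal/mol above the minimum at the product end of the path. The calculation gives a reaction energy of -22.1 kcal/mol at B3LYP-D3(BJ)/def2-SVP in the gas phase, in electronic energy, between the minima at the two ends of the path.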